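The forecaster thought first of a hydrogen shift within a ring of three atoms. The starting structure is `C[CH:9]1[O:2]CC[O:1]1`, a ring of five atoms in which C9 carries a methyl group, the hydrogen H9 and the two ring oxygens O1 and O2. The step is `C[CH:9]1[O:2]CC[O:1]1>>C[C-:9]=[O+:2]CC[OH:1]`. H9 leaves C9 and goes to O1, so C9-H9 breaks and O1-H9 forms. In the same step C9-O1 breaks and the ring opens.

What is left at C9? The product `C[C-:9]=[O+:2]CC[OH:1]` is an open chain with a hydroxyl group at one end. C9 keeps only the methyl group and O2, and it is drawn with a negative formal charge next to a positive O2.

How high should the climb be? The forecaster reasoned that the reverse step would meet almost no hindrance of its own, so that the forward step would have to pay almost the whole reaction energy. It reasoned that trading two bonds at C9 for a single bond to hydrogen at O1 would be very costly. The forecaster expected some relief from donation by O2, from the methyl group and from the opening of the ring. It therefore guessed a barrier among those of the costliest organic rearrangements.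

Where on the path should the transition state lie? The forecaster reasoned that a step this costly should have a transition state that looks like the product. It expected the cleavage of C9-O1 to be far along there, and it expected H9 to be roughly midway in its transfer. The guessed lengths of C9-O1 and C9-H9 would follow from that image.

What does the geometry of the saddle point look like? The path starts from a C9-H9 distance of 1.11 Å at the reactant end of the path and a C9-O1 distance of 1.41 Å. The calculation gives O1-H9 at 1.16 Å and C9-H9 at 1.35 Å and C9-O1 at 2.10 Å at the transition state. The new bond to hydrogen ends at an O1-H9 distance of 0.97 Å at the product end of the path.

How far have the bonds changed at that point? A convention is needed here: the bond orders are of Wiberg's kind, in the IAO basis and the charges are IAO charges, at B3LYP-D3(BJ)/def2-SVP. By this measure, O1-H9 has made 51% of its change in bond order at the transition state, and C9-H9 has made 51% of its change in bond order. For the ring bond, C9-O1 has made 55% of its change in bond order. The calculation also gives C9-O2 with a bond order of 1.21. On the course of the whole path, along the path the bonds change in one stage.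

Where does the charge go? The calculation gives H9 with a charge of 0.09 e at the reactant end of the path and H9 with a charge of 0.28 e at the transition state. For the receiving oxygen it gives O1 with a charge of -0.39 e at the reactant end of the path and O1 with a charge of -0.50 e at the transition state.

What does the climb cost? For the energies, what follows is electronic energy at M06-2X/def2-TZVP on geometries from B3LYP-D3(BJ)/def2-SVP in the gas phase wherever nothing else is named, with each barrier counted from the minimum at the reactant end of the path. The calculation gives a barrier of 83.9 kcal/mol in electronic energy above the minimum at the reactant end of the path at M06-2X/def2-TZVP//B3LYP-D3(BJ)/def2-SVP in the gas phase. The open chain lies at a reaction energy of 64.1 kcal/mol in electronic energy between the minima at the two ends of the path at M06-2X/def2-TZVP//B3LYP-D3(BJ)/def2-SVP in the gas phase. At this level the transition state lies well above the open chain, so the reverse step meets more hindrance than the forecaster expected.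

Now the guesses, one at a time. On the height: the blind forecast of 75.0 kcal/mol for the barrier in electronic energy above the minimum at the reactant end of the path at M06-2X/def2-TZVP//B3LYP-D3(BJ)/def2-SVP in the gas phase came out 8.9 kcal/mol too low. On the place of the saddle point along the path: the blind forecast that the transition state would be late does not hold: this is a central transition state. On the bond from carbon to the migrating hydrogen: the blind forecast of 1.32 Å for C9-H9 at the transition state came out 0.03 Å too short, which counts as a hit. On the ring bond: the forecast of 1.90 Å for C9-O1 came out 0.20 Å too short.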